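Start from the structures as drawn. In `CS[c:2]1o[cH:5][cH:6][cH:9]1` a five-membered ring holds one oxygen atom and four carbon atoms. C2 and C5 are the two carbons bonded to that oxygen; C2 also bears the methylthio group, while C5 carries only a hydrogen. C9 and C6 are the two remaining ring carbons, C9 next to C2 and C6 next to C5. In `N#C/[CH:7]=[CH:1]\C#N` the double bond C7-C1 has one cyano group on each end, both on the same side of the double bond.

Which bonds must change to reach `CS[C@:2]12O[C@H:5]([CH:6]=[CH:9]1)[C@H:1](C#N)[C@@H:7]2C#N`? C2-C7 forms and C5-C1 forms. C2-C9 drops to a single bond, C6-C5 drops to a single bond, and C7-C1 drops to a single bond. C9-C6 rises to a double bond. The oxygen atom stays bonded to C2 and C5 and becomes a bridge in the bicyclic product, with the two cyano groups on neighbouring carbons.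

What shape does the saddle point have? The reacting atoms form a ring of six atoms there, and the approach is endo.

How high is the climb to that point, and what does the product side give back? A convention is needed before any energy is named: what follows is electronic energy at B3LYP-D3(BJ)/def2-SVP in the gas phase wherever nothing else is named, with each barrier counted from the separated molecules. The calculation finds a 10.7 kcal/mol barrier in electronic energy above the separated molecules at B3LYP-D3(BJ)/def2-SVP in the gas phase. The balance of the step is a reaction energy of -10.3 kcal/mol in electronic energy between the separate, relaxed molecules of the two sides at B3LYP-D3(BJ)/def2-SVP in the gas phase.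

What do other levels make of the same step? The structures are optimised once only and are kept as they are for every further value. Take the closest name to begin with. The result is a 21.4 kcal/mol barrier in electronic energy above the separated molecules at B3LYP/def2-SVP//B3LYP-D3(BJ)/def2-SVP in the gas phase. Set against the starting value, going from B3LYP-D3(BJ)/def2-SVP to B3LYP/def2-SVP//B3LYP-D3(BJ)/def2-SVP, in electronic energy in the gas phase, raises the barrier, counted from the separated molecules, by 10.7 kcal/mol. For the balance of the step the calculation has a reaction energy of -0.1 kcal/mol in electronic energy between the separate, relaxed molecules of the two sides at B3LYP/def2-SVP//B3LYP-D3(BJ)/def2-SVP in the gas phase.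

What comes with the next name? Here the answer is a 9.3 kcal/mol barrier in electronic energy above the separated molecules at PBE0-D3(BJ)/def2-TZVP//B3LYP-D3(BJ)/def2-SVP in the gas phase. As a shift, going from B3LYP-D3(BJ)/def2-SVP to PBE0-D3(BJ)/def2-TZVP//B3LYP-D3(BJ)/def2-SVP, in electronic energy in the gas phase, lowers the barrier, counted from the separated molecules, by 1.4 kcal/mol. Beside it stands a reaction energy of -15.5 kcal/mol in electronic energy between the separate, relaxed molecules of the two sides at PBE0-D3(BJ)/def2-TZVP//B3LYP-D3(BJ)/def2-SVP in the gas phase.

One name remains; what does it say? The computed value is a 15.9 kcal/mol barrier in electronic energy above the separated molecules at ωB97X-D/def2-TZVP//B3LYP-D3(BJ)/def2-SVP in the gas phase. With it comes a reaction energy of -12.0 kcal/mol in electronic energy between the separate, relaxed molecules of the two sides at ωB97X-D/def2-TZVP//B3LYP-D3(BJ)/def2-SVP in the gas phase. As for the shift, going from B3LYP-D3(BJ)/def2-SVP to ωB97X-D/def2-TZVP//B3LYP-D3(BJ)/def2-SVP, in electronic energy in the gas phase, raises the barrier, counted from the separated molecules, by 5.2 kcal/mol.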